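`C[Si](C)(C)/[CH:4]=[CH:3]\[CH2:7][SiH3:8]`

Right, let's work through this one together. Start with what you can read off the drawing. C4 carries a trimethylsilyl group and one hydrogen, and a double bond joins it to C3. C3 carries one hydrogen and has a single bond to C7. C7 is a methylene carbon, and it holds Si8, a silicon with three hydrogens on it. Here is the reaction as drawn: `C[Si](C)(C)/[CH:4]=[CH:3]\[CH2:7][SiH3:8]>>C[Si](C)(C)[C@H:4]([CH:3]=[CH2:7])[SiH3:8]`.

The step drawn here, read from left to right, is a 1,3-silyl shift of an allylsilane.

Now read the two sides against each other, atom by atom. Both sides hold the same atoms, so this is a rearrangement of one molecule, with no partner. Si8-C7 breaks and Si8-C4 forms. C3-C4 drops to a single bond and C7-C3 rises to a double bond. Now count what stays put. Si8 keeps its three hydrogens, C7 keeps two hydrogens, C4 and C3 keep one each, and the trimethylsilyl group stays on C4. On the right-hand side C4 is a stereocentre with four different groups on it, and C7 is the methylene end of a vinyl group. Si8 has to get from C7 to C4, and C3 stands between those two carbons in the chain.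

You will need two conventions from here on. Energies are given in electronic energy at B3LYP-D3(BJ)/def2-SVP in the gas phase, unless something else is named, and a barrier is counted from the minimum at the reactant end of the path. By bond order is meant the Wiberg bond order in the IAO basis, by charge the IAO charge.

How high does the path go? The computed path has a barrier of 48.0 kcal/mol in electronic energy above the minimum at the reactant end of the path at B3LYP-D3(BJ)/def2-SVP in the gas phase. Beside it stands a barrier of 45.4 kcal/mol in electronic energy above the minimum at the reactant end of the path at ωB97M-V/def2-TZVP//B3LYP-D3(BJ)/def2-SVP in the gas phase. The path runs in one stage.

Where on that path does the transition state lie? The transition state lies at 46% of the stretch of the path in which the bonds change. Look at Si8 there, and at its distances to C4 and C7: at 46% of the stretch of the path in which the bonds change the electronic energy at B3LYP-D3(BJ)/def2-SVP in the gas phase is 48.0 kcal/mol above the minimum at the reactant end of the path, with Si8-C4 at 2.34 Å (bond order 0.26), Si8-C7 at 2.31 Å (0.27). How far have the bond changes come at this saddle point? Judged by how far the bond changes have come at the transition state, 49% on average (under 40% early, over 60% late), the transition state is central; the per cent of the stretch says where it lies on the way, which is another measure.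

Now go on along the path and watch Si8-C4 and Si8-C7 again: at 76% of the stretch of the path in which the bonds change the electronic energy at B3LYP-D3(BJ)/def2-SVP in the gas phase is 30.2 kcal/mol above the minimum at the reactant end of the path, with Si8-C4 at 2.05 Å (bond order 0.72), Si8-C7 at 2.60 Å (0.07).

The point at 76% of that stretch is not the path's end: its energy stands 31.7 kcal/mol above the minimum at the product end of the path. The calculation gives a reaction energy of -1.5 kcal/mol in electronic energy between the minima at the two ends of the path at B3LYP-D3(BJ)/def2-SVP in the gas phase.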